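`C[S@:6](=O)[O:8][CH2:9][C:4](c1ccc(Br)cc1)=[CH2:5]`

C5-S6 has to be made and C9-O8 has to be broken to get across `C[S@:6](=O)[O:8][CH2:9][C:4](c1ccc(Br)cc1)=[CH2:5]>>C[S:6](=O)([CH2:5][C:4](c1ccc(Br)cc1)=[CH2:9])=[O:8]`. The step drawn here, read from left to right, is a [2,3] rearrangement of an allyl sulfinate to an allyl sulfone. Reactant side, for my own reference: S6 is a stereocentre as drawn and carries a methyl group, an unlabelled oxygen on a double bond, and O8 on a single bond. O8 links S6 to the methylene C9. C9 is attached to C4, and C4 bears a para-bromophenyl ring and a double bond to the terminal methylene C5. New in the product: C5 is bonded to S6, and S6-O8 rises to a double bond, which gives S6 two double-bonded oxygens. C4-C5 drops to a single bond and C4-C9 rises to a double bond, leaving C9 as the new terminal methylene and C5 as a methylene between S6 and C4. At the saddle point the reacting atoms C5, C4, C9, O8 and S6 form a ring of five atoms. Both barriers are electronic energies in the gas phase, counted from the reactant at its lowest located minimum, on geometries from B3LYP-D3(BJ)/def2-SVP. The barrier of this step: 37.8 kcal/mol at M06-2X/def2-TZVP; 36.0 kcal/mol at ωB97M-V/def2-TZVP; the move, -1.8 kcal/mol. In its class the 98 steps computed alike have a median move of -1.5 kcal/mol; eight of ten of those steps lie between -1.9 kcal/mol and -1.1 kcal/mol: this step lies inside that span. What carries over to a next step computed alike is the barrier at M06-2X/def2-TZVP plus the class's median, with an allowance of 0.4 kcal/mol, as an estimate of the barrier at ωB97M-V/def2-TZVP: no fewer than eight of ten counted steps lay within the allowance. By themselves this step's two barriers differ by 1.8 kcal/mol; once the median is added the distance is 0.3 kcal/mol (the sum: 36.3 kcal/mol): within the allowance. This step is itself among the 98 steps counted.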